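First thought on seeing the structures: two molecules go in and one ring comes out, `CC(C)[N:3]=[N+:1]=[N-:4].C/[CH:9]=[CH:7]\OC(F)(F)F>>CC(C)[N:3]1[N:1]=[N:4][C@@H:9](C)[C@H:7]1OC(F)(F)F`. That was the forecaster's opening thought. As drawn, from left to right, this step is a 1,3-dipolar cycloaddition of an azide to an alkene. Partner A is `CC(C)[N:3]=[N+:1]=[N-:4]`, which bears N1, N3 and N4, and partner B is `C/[CH:9]=[CH:7]\OC(F)(F)F`, which bears C7 and C9.

I read the drawing next. N3 carries the isopropyl group. N4 is the terminal nitrogen, and N1 stands between them. The drawing puts a formal positive charge on N1 and a formal negative charge on N4. C7 carries the trifluoromethoxy group and C9 carries the methyl group. N3-C7 forms. N4-C9 forms. The product is a ring of five atoms: N3, N1, N4, C9 and C7.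

The forecaster reasoned that the trifluoromethyl group would pull the oxygen's lone pairs away. It concluded that the alkene should be only weakly electron-rich. It judged that neither partner should be strongly polarized. It expected a large frontier-orbital gap and a barrier to match. It guessed its barrier from what an ordinary disubstituted alkene would need.

Next question: how long are the new bonds at the saddle point? The forecaster reasoned that the methyl-bearing carbon C9 would be the nucleophilic end of the alkene. It expected that end to pair with the electrophilic terminal nitrogen N4. It thought N4-C9 should be the shorter bond at the transition state. It expected N3-C7 to stay longer because C7 should be the less nucleophilic end.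

And the look of the saddle point? The forecaster reasoned that a clearly exothermic step with such a barrier should lie neither very early nor very late. It concluded that the transition state should be central.

I set those expectations down and open the calculation. The path has a single stage.

I go to the saddle point and take the bond at the isopropyl nitrogen. The optimised structure has N3-C7 measuring 2.15 Å at the transition state. The forecast of 2.30 Å for N3-C7 proved 0.15 Å too long, which counts as a hit.

Now the bond at the terminal nitrogen. The same saddle point has N4-C9 measuring 2.10 Å. The forecast of 2.12 Å for N4-C9 proved 0.02 Å too long, which counts as a hit.

For scale I want the finished ring. There the calculation has N3-C7 measuring 1.42 Å at the product end of the path and N4-C9 measuring 1.48 Å.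

Lengths alone stop there, so I need bond orders. Bond orders are Wiberg bond orders in the IAO basis and charges are IAO charges, at B3LYP-D3(BJ)/def2-SVP. Back at the saddle point I read N3-C7 with a bond order of 0.32 at the transition state and N4-C9 with a bond order of 0.38. Inside the partners I find N3-N1 with a bond order of 1.44, C7-C9 with a bond order of 1.49 and N1-N4 with a bond order of 2.06.

How far has each new bond come? N3-C7 has covered 31% of the way to its product bond order, and N4-C9 has covered 38% of the way to its product bond order. I also note a synchronicity of 0.89 at the transition state.

Where does that leave the saddle point on the path? The two forming bonds have made 35% of their change in bond order on average at the transition state. The blind forecast that the transition state would be central does not hold: this is an early transition state.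

Now energy. The setting, unless another is named: enthalpy, ωB97M-V/def2-TZVP//B3LYP-D3(BJ)/def2-SVP, the gas phase, with a barrier measured from the separated molecules. For the whole step I write down a reaction energy that comes to -32.4 kcal/mol in enthalpy between the separate, relaxed molecules of the two sides at ωB97M-V/def2-TZVP//B3LYP-D3(BJ)/def2-SVP in the gas phase.

Then the price of the saddle-point shapes. The electronic distortion energy of partner A at B3LYP-D3(BJ)/def2-SVP in the gas phase, 22.8 kcal/mol, is larger than that of partner B, 9.5 kcal/mol. Against that cost stands an electronic interaction energy of -18.6 kcal/mol between the two distorted partners at the transition state at B3LYP-D3(BJ)/def2-SVP in the gas phase.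

One question remains: how high is the climb? Level after level on the same structures (the saddle point and the minima on both sides, from B3LYP-D3(BJ)/def2-SVP), the barrier in enthalpy above the separated molecules in the gas phase reads 14.2 kcal/mol at B3LYP-D3(BJ)/def2-SVP, 13.1 kcal/mol at B3LYP-D3(BJ)/6-31G(d), 24.0 kcal/mol at M06-2X/def2-TZVP, 14.3 kcal/mol at PBE0-D3(BJ)/def2-SVP and 21.2 kcal/mol at ωB97M-V/def2-TZVP. The blind forecast of 23.0 kcal/mol for the barrier in enthalpy above the separated molecules at ωB97M-V/def2-TZVP//B3LYP-D3(BJ)/def2-SVP in the gas phase proved 1.8 kcal/mol too high, which counts as a hit.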